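What is the difference between two kinds of calculation in the barrier of the step `C=N[CH:7]([OH:9])[C:2](=C)[CH:3]=[O:1]>>C=[C:2]=[CH:3][OH:1].C=N[CH:7]=[O:9]`, and what is to be allowed for on a next step of the same class? This step is classed by the bonds that change in it: a hydrogen-oxygen bond forms, a carbon-carbon bond breaks, a hydrogen-oxygen bond breaks, a carbon-carbon single bond becomes a double bond, a carbon-oxygen single bond becomes a double bond and a carbon-oxygen double bond becomes a single bond; the other members are steps that start from one molecule, taken from two public data sets and computed anew, that share this pattern. In the steps of one class the same bonds change and the same ones share an atom; the members have at most 10 non-hydrogen atoms.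

O1-H9 has to be made; O9-H9 and C2-C7 have to be broken. In the same step, C7-O9 rises to a double bond, C3-C2 rises to a double bond and C3-O1 drops to a single bond. The reactant `C=N[CH:7]([OH:9])[C:2](=C)[CH:3]=[O:1]` is an open chain with no ring. C7 carries one hydrogen, the hydroxyl group with O9 and H9, the nitrogen of an imine that ends in a methylene group, and C2. C2 is an alkene carbon: it bears a terminal methylene group by a double bond and is joined to C3 and C7. C3 is an aldehyde carbon, with one hydrogen and O1. At the saddle point the reacting atoms form a ring of six atoms. The one molecule gives two products. In the allene `C=[C:2]=[CH:3][OH:1]`, C2 has a double bond on each side, and C3 bears a hydroxyl group. In `C=N[CH:7]=[O:9]`, C7 is a formyl carbon on the imine nitrogen.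

On geometries from B3LYP-D3(BJ)/def2-SVP throughout: electronic energies in the gas phase, with barriers from the minimum at the reactant end of the path. From M06-2X/def2-TZVP to ωB97M-V/def2-TZVP this step's barrier goes from 50.8 kcal/mol to 52.4 kcal/mol: by +1.6 kcal/mol. In its class, 36 steps computed alike, the same change comes to +1.7 kcal/mol in the median and to between +0.9 kcal/mol and +2.2 kcal/mol in eight of ten: this step lies inside that span. Add the class's median to a barrier at M06-2X/def2-TZVP: in eight of ten or more of these steps the sum lay within 0.8 kcal/mol of the barrier at ωB97M-V/def2-TZVP; on a next step of the class allow for as much. On this step itself the barrier at M06-2X/def2-TZVP lies 1.6 kcal/mol from the one at ωB97M-V/def2-TZVP; the median added brings it to 52.5 kcal/mol, 0.1 kcal/mol away: within the allowance. The 36 steps counted include this step.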